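`C[C:2]#[CH:6].COc1ccc([S:4][OH:7])cc1>>COc1ccc([S@@:4]([C:2](C)=[CH2:6])=[O:7])cc1`

`C[C:2]#[CH:6].C1CCC([S:4][OH:7])C1>>C[C:2](=[CH2:6])[S@:4](C1CCCC1)=[O:7]`

Read from left to right, both reactions drawn here are of one class: each is a syn addition of a sulfenic acid to an alkyne over five centres, giving the vinyl sulfoxide.

One change between the two drawings: the group on S4 is a 4-methoxyphenyl ring in the 4-methoxyphenyl member and a cyclopentyl ring in the cyclopentyl member. It hangs directly on S4, an atom that gains a bond in the reaction. In the 4-methoxyphenyl member, a benzene ring is joined to S4 through one ring carbon, and the methoxy group stands para to that carbon, further off from the reacting atoms. In the cyclopentyl member, a saturated five-membered carbon ring is joined to S4 through one ring carbon.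

The rest is the same in both. One partner is propyne: C2 carries the methyl group, C6 is the terminal alkyne carbon, and C6-C2 is a triple bond. The other is a sulfenic acid, with S4 bonded to O7 and O7 carrying H7.

Two bonds form and one breaks: C2-S4 and C6-H7 form, and O7-H7 breaks. C6-C2 is drawn as a double bond in the products, and the sulfur-oxygen bond, single in the acid, is drawn double. Each product is a vinyl sulfoxide: S4 holds O7, C2 and the ring group, C2 holds the methyl group, and C6 is a methylene end that includes H7.

Either member's barrier starts from the separated molecules; both levels use one set of geometries, optimised at B3LYP-D3(BJ)/def2-SVP; which barrier is the lower is said only for gaps over 1.0 kcal/mol; the numbers compared are electronic energies in the gas phase.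

At B3LYP-D3(BJ)/def2-SVP the barrier is 6.6 kcal/mol for the 4-methoxyphenyl member and 7.5 kcal/mol for the cyclopentyl member; with 0.9 kcal/mol between the two, the barriers are too close to call.

At B3LYP-D3(BJ)/def2-TZVP one finds a barrier of 8.0 kcal/mol for the 4-methoxyphenyl member and of 9.3 kcal/mol for the cyclopentyl member; between the two lies a gap of 1.3 kcal/mol, the 4-methoxyphenyl member being the lower.

Between B3LYP-D3(BJ)/def2-SVP and B3LYP-D3(BJ)/def2-TZVP the two barriers move by +1.4 kcal/mol (the 4-methoxyphenyl member) and +1.8 kcal/mol (the cyclopentyl member); the cyclopentyl member's barrier less the 4-methoxyphenyl member's makes a gap of +0.9 kcal/mol before the change and of +1.3 kcal/mol after, a move of 0.4 kcal/mol.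

Among 212 counted pairs that 169 reactions of the class form, the median size of a barrier's move is 1.8 kcal/mol, that of a gap's move 0.3 kcal/mol; 0.6 kcal/mol or less is the move of eight gaps in ten; among the 99 pairs with a called gap at B3LYP-D3(BJ)/def2-SVP the order is the same at B3LYP-D3(BJ)/def2-TZVP for 86, the other way round for none and too close to call for 13; the count takes in this pair too.

Turning to a further pair of the class, the gap at B3LYP-D3(BJ)/def2-TZVP is usually found within 0.6 kcal/mol of the gap at B3LYP-D3(BJ)/def2-SVP; the barriers themselves move at least twice as far: 1.8 kcal/mol in the median against 0.3 kcal/mol; how true either level is lies outside these numbers.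

For this pair the gap's move is 0.4 kcal/mol: within the 0.6 kcal/mol that covers eight cases of ten; at B3LYP-D3(BJ)/def2-SVP the two are too close to call; at B3LYP-D3(BJ)/def2-TZVP the 4-methoxyphenyl member has the lower barrier.

How often such an estimate holds was counted on some computed cases of the class; for further cases it may hold less often.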